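`[H]/[N:8]=[N+:1](/C)[CH2-:3].C#[CH:4]`

Two bonds have to be made here, C3-H4 and N8-C4, and one bond, C4-H4, has to be broken. The partners are `[H]/[N:8]=[N+:1](/C)[CH2-:3]` and `C#[CH:4]`, and the product is `C#[C:4][NH:8][N:1](C)[CH3:3]`. Read off the drawings, the acetylene carbon C4 gives up its hydrogen H4 to the methylene carbon C3, which carries the formal negative charge. The same C4 is then bonded to N8, the nitrogen that already bears a hydrogen. The triple bond of the alkyne stays as drawn. N1, positively charged in the starting material and placed between C3 and N8, is neutral in the product, and N1-N8 drops to a single bond. At the saddle point the reacting atoms form a ring of five atoms: C3, N1, N8, C4 and H4.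

What I want from such a result is the height of the barrier. How does that height depend on the level at which the energy is taken? The structures were optimised at B3LYP-D3(BJ)/def2-SVP, and every other level is an energy evaluation on those structures. The convention comes ahead of the energies: barriers are counted from the separated molecules; unless something else is named they are given in electronic energy, in the gas phase, at B3LYP-D3(BJ)/def2-SVP.

For this hydrogen transfer with carbon-nitrogen bond formation, with the saddle point and the minima on both sides kept as optimised at B3LYP-D3(BJ)/def2-SVP, the barrier in electronic energy above the separated molecules in the gas phase comes to 23.2 kcal/mol at B3LYP-D3(BJ)/def2-SVP, 27.1 kcal/mol at B3LYP/def2-SVP and 31.6 kcal/mol at M06-2X/def2-TZVP.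

Next come the differences against the level of the geometries, in the same order of levels. With the same basis set, in electronic energy in the gas phase, the change from B3LYP-D3(BJ)/def2-SVP to B3LYP/def2-SVP//B3LYP-D3(BJ)/def2-SVP raises the barrier, counted from the separated molecules, by 3.8 kcal/mol. For the remaining level, in electronic energy in the gas phase, the change from B3LYP-D3(BJ)/def2-SVP to M06-2X/def2-TZVP//B3LYP-D3(BJ)/def2-SVP raises the barrier, counted from the separated molecules, by 8.3 kcal/mol.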